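`CC(C)(c1cccc(Cl)c1)[C:9]#[CH:3].C[S:7][OH:1]>>CC(C)(c1cccc(Cl)c1)/[CH:9]=[CH:3]/[S@:7](C)=[O:1]`

`CC(C)(C(=O)C(F)(F)F)[C:9]#[CH:3].C[S:7][OH:1]>>CC(C)(C(=O)C(F)(F)F)/[CH:9]=[CH:3]/[S@@:7](C)=[O:1]`

One class holds both reactions shown: taken from left to right as drawn, either one is a syn addition of a sulfenic acid to an alkyne over five centres, giving the vinyl sulfoxide.

Both reactions share one partner and one reacting core. In the 3-chlorophenyl member and in the trifluoroacetyl member alike, the left-hand side holds two separate molecules. One is the sulfenic acid, whose sulfur S7 bears a methyl group and whose oxygen O1 bears the hydrogen H1. The other is a terminal alkyne with the triple bond C9-C3, where C3 is the end carbon and C9 is bonded to a carbon carrying two methyl groups. The right-hand side of each reaction holds one molecule, the vinyl sulfoxide. It has two bonds that the left-hand side has not: C9-H1, which puts the acid's hydrogen on the inner alkyne carbon, and C3-S7, which joins the sulfur to the end carbon. O1-H1 is gone. C9-C3 is a double bond on this side, and the sulfur-oxygen bond, single on the left-hand side, is drawn double. The one group that is changed is the remaining substituent on the carbon with the two methyl groups: a 3-chlorophenyl ring in the 3-chlorophenyl member, a trifluoroacetyl group in the trifluoroacetyl member. On the left-hand side this group sits further off from the atoms whose bonds change, with one carbon between it and C9. On the right-hand side it stands in that same place, one carbon away from C9.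

The four numbers rest on the structures optimised at B3LYP-D3(BJ)/def2-SVP, on which the harmonic frequencies are computed at the same level; the level B3LYP-D3(BJ)/def2-SVP and the gas phase are common to the four reaction energies; which member has the lower, that is the more negative, reaction energy is said only for differences above 1.0 kcal/mol; both reaction energies are defined alike: the difference between the separate, relaxed molecules of the two sides, with the left-hand side subtracted; in the free energies the temperature is 298.15 K and each molecule is an ideal gas at 1 atm; both reactions join two molecules into one; the entropy lost with the free motion of two molecules enters only the free energy, with a plus sign.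

In electronic energy, -26.5 kcal/mol is computed as the reaction energy of the 3-chlorophenyl member, -27.5 kcal/mol as that of the trifluoroacetyl member; neither is named as the lower, since 1.0 kcal/mol is too close to call.

The reaction energies in free energy are -11.0 kcal/mol (the 3-chlorophenyl member) and -12.4 kcal/mol (the trifluoroacetyl member); the two differ by 1.4 kcal/mol, with the trifluoroacetyl member the lower.

On paper, the trifluoroacetyl member's reaction forwards and the 3-chlorophenyl member's backwards add up to an exchange, whose energy is the trifluoroacetyl member's reaction energy less the 3-chlorophenyl member's.

From electronic energy to free energy, +15.5 kcal/mol is the shift of the 3-chlorophenyl member's reaction energy and +15.1 kcal/mol that of the trifluoroacetyl member's; that takes the difference from -1.0 kcal/mol to -1.4 kcal/mol: a change of 0.4 kcal/mol.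

The count for this class covers 279 pairs built from 200 reactions: a pair's difference changes by a median of 0.4 kcal/mol, against 14.5 kcal/mol for a reaction energy alone, both as sizes; in eight pairs out of ten the change is 0.7 kcal/mol or less; ranking is possible in electronic energy for 191 pairs: in free energy the ranking comes out the same in 178, opposite in none, too close to call in 13; the pairs counted for the class include this pair.

If a pair is a new one of this class, no correction is applied: the difference in electronic energy is taken over in free energy, and eight times out of ten that misses by 0.7 kcal/mol or less; the ranking is kept in 178 of 191 ranked pairs; one reaction energy alone shifts by 14.5 kcal/mol in the median, at least double the 0.4 kcal/mol of a difference; the 0.7 kcal/mol reflects how the differences scatter, not how accurate the harmonic treatment is.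

Held against that rule, this pair's difference changes by 0.4 kcal/mol, within the rule's 0.7 kcal/mol; no ranking can be given in electronic energy; in free energy the trifluoroacetyl member is the lower.

How often such an estimate holds was counted on some computed cases of the class; for further cases it may hold less often.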